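`O=C(C(F)(F)F)[C@@H:1]1[CH2:10][C@@H:8]2[CH:7]=[CH:4][C@H:9]1[CH:2]=[CH:3]2>>O=C(C(F)(F)F)[CH:1]=[CH2:10].[cH:8]1[cH:7][cH:4][cH:9][cH:2][cH:3]1`

`CC(=O)N(C)[C@@H:1]1[CH2:10][C@H:8]2[CH:7]=[CH:4][C@@H:9]1[CH:2]=[CH:3]2>>CC(=O)N(C)[CH:1]=[CH2:10].[cH:8]1[cH:7][cH:4][cH:9][cH:2][cH:3]1`

The two reactions drawn here belong to one class: read from left to right, each is a retro-Diels-Alder loss of an alkene from a bicyclooctadiene to an arene.

The trifluoroacetyl member and the acetyl(methyl)amino member differ in one group, the group on C1. In the trifluoroacetyl member, C1 is bonded to a carbonyl carbon that also carries a trifluoromethyl group; in the acetyl(methyl)amino member, C1 is bonded to a nitrogen that also carries a methyl group and an acetyl group. The rest of each reactant is the same bicyclic hydrocarbon frame. C8 and C9 are its bridgeheads, and three bridges join them: the saturated pair C10 and C1, the pair C7 and C4 with a double bond between them, and the pair C3 and C2 with a double bond between them. In both reactions two bonds break, C8-C10 and C9-C1, and no new ring closes. C1-C10 rises to a double bond. The changed group thus stands on C1, an atom that loses a bond, and it stays on C1 in the product. C8, C7, C4, C9, C2 and C3 remain joined as the ring of benzene, a product of both reactions. The other product is an alkene with C10 as its methylene end: a vinyl ketone from the trifluoroacetyl member, a vinyl amide from the acetyl(methyl)amino member.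

No lower barrier is named where the two lie within 1.0 kcal/mol; one set of geometries, from B3LYP-D3(BJ)/def2-SVP, serves both kinds of energy, and the harmonic frequencies come from there too; the level B3LYP-D3(BJ)/def2-SVP and the gas phase apply to every barrier here; the two barriers have the same kind of zero: the reactant at its lowest located minimum; a free energy here means 298.15 K and an ideal gas at 1 atm for every molecule.

For the trifluoroacetyl member the barrier in electronic energy is 18.2 kcal/mol, for the acetyl(methyl)amino member it is 25.6 kcal/mol: the two lie 7.4 kcal/mol apart, and the trifluoroacetyl member has the lower barrier.

The barriers in free energy are 16.0 kcal/mol for the trifluoroacetyl member and 23.0 kcal/mol for the acetyl(methyl)amino member: the two lie 7.0 kcal/mol apart, and the trifluoroacetyl member has the lower barrier.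

The barriers move by -2.2 kcal/mol for the trifluoroacetyl member and by -2.6 kcal/mol for the acetyl(methyl)amino member between electronic energy and free energy; with its sign, as the acetyl(methyl)amino member's barrier less the trifluoroacetyl member's, the gap reads +7.4 kcal/mol and then +7.0 kcal/mol: a move of 0.4 kcal/mol.

With 130 pairs of 110 reactions of this class counted, 2.9 kcal/mol is the median size of a barrier's move and 0.2 kcal/mol that of a gap's; eight of ten gaps move by 0.6 kcal/mol or less; where the gap is called in electronic energy, in 61 pairs, the order holds in free energy in 60, turns in none and is too close to call in 1; this pair is one of those counted.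

As for a further pair of this class, the gap in electronic energy carries over to free energy as it is, within 0.6 kcal/mol in eight cases of ten; a single barrier is another matter: its median move, 2.9 kcal/mol, is at least twice the gap's, 0.2 kcal/mol; how true the harmonic treatment is lies outside these numbers.

Here the gap moves by 0.4 kcal/mol, which is within the allowance of 0.6 kcal/mol; and the order stands: the lower barrier is the trifluoroacetyl member's in electronic energy and in free energy.

How often such an estimate holds was counted on some computed cases of the class; for further cases it may hold less often.

On the same geometries the more reliable ωB97M-V/def2-TZVP gives electronic barriers of 26.8 kcal/mol for the trifluoroacetyl member and 32.9 kcal/mol for the acetyl(methyl)amino member.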